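`CC[C:6]#[N+:5][S-:7].CC(C)(C)[C:8]#[CH:9]`

Bonds to make: C6-C9 forms between the two carbon ends of the partners, and S7-C8 forms between the sulfur and the alkyne carbon that carries the substituent. In the same step C6-N5 drops to a double bond and C9-C8 drops to a double bond, going by the Kekulé drawing of the product. Nothing breaks outright as drawn.

The whole change, with labels: `CC[C:6]#[N+:5][S-:7].CC(C)(C)[C:8]#[CH:9]>>CC[c:6]1[n:5][s:7][c:8](C(C)(C)C)[cH:9]1`.

Now the partners, one at a time. The sulfur partner is `CC[C:6]#[N+:5][S-:7]`. Its reacting atoms form a chain of three: C6 is triple-bonded to N5, and N5 is single-bonded to S7. The formal charges are plus on N5 and minus on S7, so the molecule is neutral overall. An ethyl group sits on C6, attached through its methylene carbon. S7 and N5 carry no substituent.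

The other partner is tert-butylacetylene, `CC(C)(C)[C:8]#[CH:9]`. C8 and C9 are joined by the triple bond. C9 is the terminal carbon and carries one hydrogen. C8 carries the tert-butyl group, attached through its quaternary carbon.

The product is `CC[c:6]1[n:5][s:7][c:8](C(C)(C)C)[cH:9]1`, an isothiazole. Its ring has five members, with sulfur and nitrogen as neighbours. Going round it: S7, N5, C6, C9, C8, then back to S7. The formal charges of the sulfur partner are gone. The ethyl group stays on C6, now the ring carbon beside N5. The tert-butyl group stays on C8, now the ring carbon beside S7. The hydrogen stays on C9, which lies between those two substituted carbons.

A card of this reaction's class is counted over 41 reactions that we have computed ourselves, each with a path that joins its two ends; each is, as drawn, a 1,3-dipolar cycloaddition of a nitrile sulfide to an alkyne; all of them are computed here along the path that bonds the substituted carbon of the alkyne to the sulfur end of the dipole, and pair a nitrile sulfide with a terminal alkyne. At ωB97M-V/def2-TZVP//B3LYP-D3(BJ)/def2-SVP in the gas phase, all energies are electronic; a barrier counts from the separated molecules. The card's barriers have a median of 8.4 kcal/mol; eight of ten lie between 5.6 kcal/mol and 11.5 kcal/mol. The card's test on itself: each member is left out in turn and given the median of the others; the mean absolute error is 1.9 kcal/mol, and 44% of the estimates lie within two kcal/mol. Made without this reaction, the estimate is 8.4 kcal/mol. Its calculated barrier is 11.1 kcal/mol. This barrier lies inside the span in which eight of ten of the card's barriers lie. The estimate missed by 2.7 kcal/mol, too low; that is larger than the card's mean error of 1.9 kcal/mol. At the saddle point, for C6-C9 eight of ten of the card's reactions have 2.16 Å to 2.36 Å, the card estimates 2.24 Å, and the calculation gives 2.22 Å; for S7-C8 eight of ten of the card's reactions have 2.71 Å to 3.32 Å, the card estimates 2.84 Å, and the calculation gives 3.01 Å. As judged by how far its bonds have changed, the saddle point is early.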